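A: The forecaster saw the drawn structures, the list of bonds that change, and the names of the method and the medium. It saw no length, no bond order and no energy from the calculation.

B: Then let us read the same drawing. What is the reactant?

A: It is `[H]/[N:4]=[N:7]\C[CH:1](C)[CH:2](C)[NH2:9]`. An azo group and an amine group sit on one carbon chain. C1 and C2 are neighbouring carbons, and each bears a methyl group. C1 stands one methylene group away from N7. C2 carries the amine nitrogen N9, which holds H9.

B: And the product side?

A: Two molecules, `[H]/[N:9]=[CH:2]/C` and `C[CH:1]1C[N:7]1[NH2:4]`. The second holds a three-membered ring with an amino group on its nitrogen.

B: Which bonds have to change for that?

A: N4-H9 forms and C1-N7 forms. H9-N9 breaks and C1-C2 breaks. C2-N9 rises to a double bond, and N7-N4 drops to a single bond. At the transition state the reacting atoms form a ring of six atoms.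

B: How did the forecaster reason about the cost?

A: The forecaster reasoned that the cleavage of a saturated carbon-carbon single bond would be the expensive part. It thought that such a bond should be a poor participant in a cyclic transfer of this kind. The forecaster argued that the closing of the small ring would have to be paid for at the transition state as well. It expected the methyl groups on C1 and C2 to help somewhat, and it expected N4 to accept the hydrogen readily. The forecaster inferred its value for the barrier from these points.

B: And the look of the transition state?

A: The forecaster reasoned that a strong carbon-carbon bond and an azo double bond would be traded for a small ring and an imine. It reasoned that the transition state should therefore look like the products, and that it should be late. The forecaster expected C1-C2 to be well stretched there. It expected C1-N7 to be fairly advanced but not yet at the length of a ring bond.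

B: Now the calculation. Where do you begin?

A: The geometry comes before the energies. Bond orders (Wiberg, IAO basis) and IAO charges are ours, at B3LYP-D3(BJ)/def2-SVP on the geometries of the RGD1 data set. The saddle point and the energies are that set's own: electronic energies at B3LYP-D3/TZVP in the gas phase, each side as the set optimised it, each molecule on its own. The set assigned the saddle point to this reaction with a trained classifier, and it reports no path followed from it at a DFT level. For the breaking carbon-carbon bond the optimised saddle point has C1-C2 measuring 2.60 Å at the transition state. On this distance: the forecast of 2.20 Å for C1-C2 is 0.40 Å shorter than the calculated value.

B: And the bond that closes the ring?

A: The same structure shows C1-N7 measuring 2.10 Å. The forecast of 1.95 Å for C1-N7 is 0.15 Å shorter than the calculated value and counts as a hit.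

B: Where is the hydrogen?

A: It sits between the two nitrogens, with N4-H9 measuring 1.32 Å and H9-N9 measuring 1.25 Å.

B: What do the bond orders say?

A: Among the two breaking bonds, the bond order of C1-C2 at the transition state, 0.28, is smaller than that of H9-N9, 0.49. Among the two forming bonds, the bond order of N4-H9 at the transition state, 0.42, is larger than that of C1-N7, 0.36. The calculation also finds a C2-N9 bond order of 1.55 at the transition state and an N7-N4 bond order of 1.54.

B: How far has each bond come, as a share of its own change?

A: C1-C2 has made 71% of its change in bond order, and C1-N7 has made 37% of its change in bond order. For the hydrogen, H9-N9 has made 47% of its change in bond order, and N4-H9 has made 45% of its change in bond order. At the transition state, H9-N9 and N4-H9 are about equally far along. At the transition state, C1-N7 is less advanced than C1-C2.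

B: And the average over the four?

A: The four forming and breaking bonds have made 50% of their change in bond order on average at the transition state. As to the position of the saddle point: the blind forecast that the transition state would be late does not hold: this is a central transition state.

B: That leaves the energies. What does the step cost overall?

A: The step comes with a 34.5 kcal/mol reaction energy. The back reaction has a reverse barrier above the separate products that comes to 37.8 kcal/mol.

B: And the forward direction?

A: There the computed result is a barrier of 72.2 kcal/mol above the reactant. Against that number, the blind forecast of 45.0 kcal/mol for the barrier lies 27.2 kcal/mol under the calculated value.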